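Let us start with what is on the board: `C[C@H:5]1[CH:3]=[C:9](c2ccc(F)cc2)[CH2:1][S:8]1(=O)=O>>C/[CH:5]=[CH:3]/[C:9](c1ccc(F)cc1)=[CH2:1].O=[S:8]=O`. The ring has five atoms: S8, C1, C9, C3 and C5. S8 carries its two oxygens and is bonded to the ring carbons C1 and C5. C5 bears a methyl group and one hydrogen. C1 is a methylene carbon with two hydrogens. The fluorophenyl group sits on C9, C3 carries one hydrogen, and the ring double bond runs between C3 and C9.

On the right-hand side we find sulfur dioxide and an open chain. C5-S8 and C1-S8 break. C5-C3 rises to a double bond, C9-C1 rises to a double bond, and C3-C9 drops to a single bond. The step drawn here, read from left to right, is a cheletropic loss of sulfur dioxide from a 3-sulfolene to a diene.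

Now we ask what "the barrier" of this step is. How high does the saddle point stand above the ring? Is that one number, or does it move when we change the level used for the energy? And where does the path end, relative to where it began?

The level is ωB97M-V/def2-TZVP//B3LYP-D3(BJ)/def2-SVP in the gas phase and the energies are given in electronic energy, unless something else is named; a barrier is counted from the reactant at its lowest located minimum. With that convention, the calculation finds a 32.4 kcal/mol barrier in electronic energy above the reactant at its lowest located minimum at ωB97M-V/def2-TZVP//B3LYP-D3(BJ)/def2-SVP in the gas phase.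

We now keep the structures fixed and change only the way the energy is evaluated on them. Set side by side, on the geometries optimised at B3LYP-D3(BJ)/def2-SVP, the saddle point's and those of the minima on both sides, the barrier in electronic energy above the reactant at its lowest located minimum in the gas phase comes to 19.5 kcal/mol at B3LYP-D3(BJ)/def2-SVP, 23.1 kcal/mol at B3LYP-D3(BJ)/def2-TZVP, 31.9 kcal/mol at ωB97X-D/def2-TZVP and 32.4 kcal/mol at ωB97M-V/def2-TZVP. We take each shift against the level of the geometries, one at a time. Going from B3LYP-D3(BJ)/def2-SVP to B3LYP-D3(BJ)/def2-TZVP//B3LYP-D3(BJ)/def2-SVP, in electronic energy in the gas phase, raises the barrier, counted from the reactant at its lowest located minimum, by 3.6 kcal/mol. Next to it, going from B3LYP-D3(BJ)/def2-SVP to ωB97X-D/def2-TZVP//B3LYP-D3(BJ)/def2-SVP, in electronic energy in the gas phase, raises the barrier, counted from the reactant at its lowest located minimum, by 12.4 kcal/mol.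

That leaves the other end of the path, the open chain plus sulfur dioxide. The step comes to a 13.4 kcal/mol reaction energy in electronic energy between the minima at the two ends of the path at ωB97M-V/def2-TZVP//B3LYP-D3(BJ)/def2-SVP in the gas phase. The same two ends show a 1.0 kcal/mol reaction energy in electronic energy between the minima at the two ends of the path at B3LYP-D3(BJ)/def2-SVP in the gas phase.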